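`C[C:8](C)=[N+:3]([O-])[O-:5].COC(OC)[CH:7]=[O:9]`

At the saddle point of the step below, how far has the bond between C8 and C7 come, and does that point lie above the separated molecules at all?

The step as drawn is `C[C:8](C)=[N+:3]([O-])[O-:5].COC(OC)[CH:7]=[O:9]>>COC(OC)[C@H:7]([C:8](C)(C)[N+:3]([O-])=[O:5])[O-:9]`. As drawn, from left to right, this step is an addition of a nitronate to an aldehyde, the carbon-carbon step of the Henry reaction. Partner A is `C[C:8](C)=[N+:3]([O-])[O-:5]`, which bears N3, O5 and C8, and partner B is `COC([CH:7]=[O:9])OC`, which bears C7 and O9.

Read the structures first. C8 carries two methyl groups and a double bond to N3, and N3 carries two oxygen atoms, O5 among them, each drawn with a negative charge. C7 is the carbon of the formyl group: it is double-bonded to O9 and joined to a carbon bearing two methoxy groups. On the product side C8-C7 is a new bond, and C8 then has four single bonds, to the two methyl groups, to N3 and to C7. In the same drawing C8-N3 drops to a single bond, N3-O5 rises to a double bond, and C7-O9 drops to a single bond, with the negative charge now on O9.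

The drawing leaves three matters open. How long is the new bond at the saddle point? How far have the neighbouring bonds moved? Which partner gives up electrons to the other?

For the length, the calculation places C8-C7 at 2.03 Å at the transition state, against C8-C7 at 1.62 Å at the product end of the path. Bond orders are Wiberg bond orders in the IAO basis and charges are IAO charges, at B3LYP-D3(BJ)/ma-def2-SVP (with p functions on hydrogen). The new bond shows a C8-C7 bond order of 0.46 at the transition state, and C8-C7 has made 52% of its change in bond order. The neighbouring bonds carry a C8-N3 bond order of 1.12, an N3-O5 bond order of 1.33 and a C7-O9 bond order of 1.46. Along the path as a whole, the saddle point is central.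

Now the flow of electrons. Partner A has given up 0.48 e of charge at the transition state, and partner B has taken up 0.48 e of charge at the transition state. Of the two pairings of frontier orbitals, the gap from the HOMO of partner B to the LUMO of partner A at B3LYP-D3(BJ)/ma-def2-SVP (with p functions on hydrogen), 7.7 eV, is larger than the gap from the HOMO of partner A to the LUMO of partner B at B3LYP-D3(BJ)/ma-def2-SVP (with p functions on hydrogen), 3.3 eV.

How high does the saddle point lie? The setting, unless another is named: electronic energy with zero-point energy, B3LYP-D3(BJ)/def2-TZVP//B3LYP-D3(BJ)/ma-def2-SVP (with p functions on hydrogen), a conductor-like polarizable continuum model of dimethyl sulfoxide, with a barrier measured from the separated molecules; the geometries were optimised in that medium too. The calculation gives a barrier of -0.5 kcal/mol above the separated molecules, in electronic energy with zero-point energy at B3LYP-D3(BJ)/def2-TZVP//B3LYP-D3(BJ)/ma-def2-SVP (with p functions on hydrogen) in a conductor-like polarizable continuum model of dimethyl sulfoxide. Beside it stands a barrier of 5.9 kcal/mol above the complex of the two partners, in electronic energy with zero-point energy at B3LYP-D3(BJ)/def2-TZVP//B3LYP-D3(BJ)/ma-def2-SVP (with p functions on hydrogen) in a conductor-like polarizable continuum model of dimethyl sulfoxide. The separated molecules first bind to a complex that lies 6.4 kcal/mol below them; the saddle point lies above that complex and below the separated molecules: hence the minus sign.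

What does it cost to bend each partner into shape, and what do the two partners gain from meeting? The electronic distortion energy of partner B at B3LYP-D3(BJ)/ma-def2-SVP (with p functions on hydrogen) in a conductor-like polarizable continuum model of dimethyl sulfoxide, 13.8 kcal/mol, is larger than that of partner A, 10.2 kcal/mol. Against these costs stands an electronic interaction energy of -26.5 kcal/mol between the two distorted partners at the transition state at B3LYP-D3(BJ)/ma-def2-SVP (with p functions on hydrogen) in a conductor-like polarizable continuum model of dimethyl sulfoxide.

Where, then, does the step end? Its balance is a reaction energy of -2.1 kcal/mol between the separate, relaxed molecules of the two sides, in electronic energy with zero-point energy at B3LYP-D3(BJ)/def2-TZVP//B3LYP-D3(BJ)/ma-def2-SVP (with p functions on hydrogen) in a conductor-like polarizable continuum model of dimethyl sulfoxide.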